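Look at the two rings as drawn: `CC(C)(C)[C@@H:2]1[CH:6]=[CH:8][CH2:3][S:4]1(=O)=O` and `COc1ccccc1[C@@H:2]1[CH:6]=[CH:8][CH2:3][S:4]1(=O)=O`. Each is a five-membered ring holding one sulfur atom with two oxygens on it and one carbon-carbon double bond. What sits on the reacting atoms? S4 is bonded to C2 and to C3. C3 carries only hydrogens. C2 carries one hydrogen and the group that you change: a tert-butyl group in one member, a 2-methoxyphenyl group in the other. The change stands directly on an atom that loses a bond. Here is the tert-butyl member in full: `CC(C)(C)[C@@H:2]1[CH:6]=[CH:8][CH2:3][S:4]1(=O)=O>>CC(C)(C)/[CH:2]=[CH:6]/[CH:8]=[CH2:3].O=[S:4]=O`. The other member has the same bonds on the move. C2-S4 and C3-S4 break, the sulfur leaves with its two oxygens, and the four ring carbons end up as a diene.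

What would you expect from the structures alone? The forecaster reasoned that C2 would flatten on the way to the transition state. It reasoned that the ring of the 2-methoxyphenyl group could overlap with the diene forming at C2. The forecaster expected the tert-butyl group to offer no true conjugation. It concluded that the 2-methoxyphenyl member would have the lower barrier, and it guessed the size of that gap as well.

Unless something else is named, an energy here is an electronic energy at ωB97M-V/def2-TZVP on geometries from B3LYP-D3(BJ)/def2-SVP in the gas phase, and a barrier is counted from the reactant at its lowest located minimum. For the two barriers as computed, the blind forecast that the 2-methoxyphenyl member would have the lower barrier holds: the barrier in electronic energy above the reactant at its lowest located minimum at ωB97M-V/def2-TZVP//B3LYP-D3(BJ)/def2-SVP in the gas phase for the 2-methoxyphenyl member, 29.4 kcal/mol, is lower than that for the tert-butyl member, 31.0 kcal/mol. In the calculation, the barrier in electronic energy above the reactant at its lowest located minimum at ωB97M-V/def2-TZVP//B3LYP-D3(BJ)/def2-SVP in the gas phase of the tert-butyl member lies 1.6 kcal/mol above that of the 2-methoxyphenyl member. The blind forecast of 2.5 kcal/mol for the gap by which the 2-methoxyphenyl member would lie below the other, both barriers taken in electronic energy above the reactant at its lowest located minimum at ωB97M-V/def2-TZVP//B3LYP-D3(BJ)/def2-SVP in the gas phase, came out 0.9 kcal/mol too large, which counts as a hit.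

Now open each transition state. How far has each bond come? The bond orders are of Wiberg's kind, in the IAO basis, at B3LYP-D3(BJ)/def2-SVP. Take the bond at the carbon you changed, C2-S4. The share of its change in bond order that C2-S4 has made at the transition state of the 2-methoxyphenyl member, 60%, and that at the transition state of the tert-butyl member, 58%, are about the same. Then go to the other carbon-sulfur bond, C3-S4, at the carbon that carries only hydrogens. The share of its change in bond order that C3-S4 has made at the transition state of the 2-methoxyphenyl member, 33%, is smaller than that at the transition state of the tert-butyl member, 54%. Now stay inside each member and set its two bonds side by side. At the transition state of the 2-methoxyphenyl member, C3-S4 is less advanced than C2-S4. C2-S4 and C3-S4 are about equally far along at the transition state of the tert-butyl member.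

And the two bonds taken as a pair? The mean share of their change in bond order that the two breaking bonds have made at the transition state of the 2-methoxyphenyl member, 46%, is smaller than that at the transition state of the tert-butyl member, 56%. How evenly do they change? The synchronicity at the transition state of the 2-methoxyphenyl member, 0.71, is smaller than that at the transition state of the tert-butyl member, 0.96. Where does the saddle point stand on the path? The transition state is central in both members. Where does the step end, with the diene and the sulfur fragment apart? The reaction energy in electronic energy between the separate, relaxed molecules of the two sides at ωB97M-V/def2-TZVP//B3LYP-D3(BJ)/def2-SVP in the gas phase for the 2-methoxyphenyl member, 15.6 kcal/mol, and that for the tert-butyl member, 16.0 kcal/mol, are about the same.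

You can also set a second pair of barriers beside the first. The barrier in electronic energy above the reactant at its lowest located minimum at B3LYP-D3(BJ)/def2-SVP in the gas phase for the 2-methoxyphenyl member, 16.0 kcal/mol, is lower than that for the tert-butyl member, 18.3 kcal/mol.

Does the barrier go along with the progress of C3-S4 at the transition state? In this pair the lower barrier in electronic energy above the reactant at its lowest located minimum at ωB97M-V/def2-TZVP//B3LYP-D3(BJ)/def2-SVP in the gas phase goes with the smaller share of its change in bond order that C3-S4 has made at the transition state.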